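`Br[C:3]#[N+:1][O-:4].CC(=O)/[CH:6]=[CH:8]/C(C)C>>CC(=O)[C@H:6]1[O:4][N:1]=[C:3](Br)[C@@H:8]1C(C)C`

`Br[C:3]#[N+:1][O-:4].CC(=O)/[CH:6]=[CH:8]/Cl>>CC(=O)[C@H:6]1[O:4][N:1]=[C:3](Br)[C@@H:8]1Cl`

As drawn, from left to right, either reaction is a 1,3-dipolar cycloaddition of a nitrile oxide to an alkene.

One group separates the two structures: C8 of the alkene bears an isopropyl group in the isopropyl member and a chlorine atom in the chloro member. The nitrile oxide is the same molecule in both, bromonitrile oxide, a chain of C3, N1 and O4 with bromine on C3, a formal positive charge on N1 and a formal negative charge on O4. The alkene partner is in each case a ketone with a carbon-carbon double bond between C6 and C8: C6 carries an acetyl group and one hydrogen, C8 the varied group and one hydrogen. In both reactions two bonds form, C3-C8 and O4-C6. C8-C6 drops to a single bond, C3-N1 drops to a double bond, and as drawn no bond breaks. The varied group therefore stands directly on C8, an atom that gains a new bond, and the isopropyl group is attached there through its central carbon. The products are isoxazolines, each with a ring of five atoms, O4, N1, C3, C8 and C6, in which every substituent keeps its atom. C6 and C8 are stereocentres in both products.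

Both kinds of energy are asked on one set of geometries, optimised at B3LYP-D3(BJ)/def2-SVP, with the harmonic frequencies from there; for either member a barrier is the height above the separated molecules; a gap is called only where it is larger than 1.0 kcal/mol; every barrier below is computed at B3LYP-D3(BJ)/def2-SVP in the gas phase; the zero-point-corrected energy is the electronic energy plus the zero-point energy of the harmonic vibrations.

In electronic energy one finds a barrier of 2.1 kcal/mol for the isopropyl member and of 4.2 kcal/mol for the chloro member, a gap of 2.1 kcal/mol with the isopropyl member as the lower.

The barriers in the zero-point-corrected energy are 2.7 kcal/mol for the isopropyl member and 4.8 kcal/mol for the chloro member; between the two lies a gap of 2.1 kcal/mol, the isopropyl member being the lower.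

From electronic energy to the zero-point-corrected energy the isopropyl member's barrier moves by +0.6 kcal/mol and the chloro member's by +0.6 kcal/mol; the gap, the chloro member's barrier less the isopropyl member's, stays at +2.1 kcal/mol: no move, to the tenth.

With 781 pairs of 884 reactions of this class counted, the median size of a barrier's move is 0.8 kcal/mol, that of a gap's move 0.2 kcal/mol; 0.4 kcal/mol or less holds for eight of ten gaps; 445 of the pairs have a gap that is called in electronic energy: in the zero-point-corrected energy the order is kept in 422 of these, turned round in none and too close to call in 23; this pair is among those counted.

When a further pair of the class is taken up, the estimate of the gap in the zero-point-corrected energy is the gap in electronic energy, to within 0.4 kcal/mol in eight cases of ten; a single barrier is another matter: its median move, 0.8 kcal/mol, is at least twice the gap's, 0.2 kcal/mol; these numbers are on the change of the kind of energy alone, not on how true the harmonic treatment is.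

This pair's own move of the gap, 0.0 kcal/mol, lies within the 0.4 kcal/mol of eight in ten; and the order stands: the lower barrier is the isopropyl member's in electronic energy and in the zero-point-corrected energy.

How often such an estimate holds was counted on some computed cases of the class; for further cases it may hold less often.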